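Picture yourself in the forecaster's seat. What could it see? Only the drawn structures, the list of bonds that change, and the question asked. What could it not see? Any energy, any length, any bond order from the calculation. Here is the reaction as drawn: `O[CH:2]=[N+:3]=[N-:1].C[CH3:8]>>C[CH2:8]/[N:1]=[N:3]\[CH2:2]O`. To fix the names, partner A is `[N-:1]=[N+:3]=[CH:2]O`, which bears N1, C2 and N3, and partner B is `C[CH3:8]`, which bears H8 and C8.

Read the drawing with me. C8-N1 forms, C2-H8 forms, and C8-H8 breaks. The hydrogen H8 leaves the alkane carbon and ends on the carbon that bears the hydroxy group, while the terminal nitrogen takes up the ethyl group. The product is an azo compound with both substituents on the same side of the nitrogen-nitrogen double bond.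

How did the forecaster argue from there? The forecaster reasoned that the alkane offers no polarization, no neighbouring heteroatom and no group that would stabilise a radical. It reasoned that a neutral, weakly polar partner would have to break the bond to hydrogen with scant electrostatic help. The forecaster pictured a tight cyclic transfer of hydrogen between two heavy atoms while a second sigma bond forms, and it thought that such an arrangement would be geometrically and electronically poor. The climb out of the complex was therefore expected to be large. For the geometry, the forecaster expected the hydrogen to be roughly midway in its transfer at the saddle point. The breaking bond to H8 should then be stretched, and the forming bond to H8 was expected to be still the longer of the two. The forecaster judged that both changes would be about midway, and it concluded that the transition state should be central.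

Now to the computed path. In the optimised saddle point the reacting atoms form a ring of five atoms. Where does the hydrogen sit on the side it is leaving? The optimised structure has C8-H8 at 1.51 Å at the transition state. The forecast of 1.35 Å for C8-H8 came out 0.16 Å too short. And on the side it is joining? There the geometry shows C2-H8 at 1.29 Å. On this second distance, the forecast of 1.45 Å for C2-H8 came out 0.16 Å too long.

How far have the bonds come? A word on conventions: charges are IAO charges and bond orders are Wiberg bond orders in the IAO basis, at B3LYP-D3(BJ)/def2-SVP. For the transfer of H8, C8-H8 has made 59% of its change in bond order at the transition state, and C2-H8 has made 59% of its change in bond order. At the nitrogen end, C8-N1 has made 35% of its change in bond order. Across the set, on average the three forming and breaking bonds stand at 51% of their change in bond order. As to where the saddle point lies on the path, the blind forecast that the transition state would be central holds: the saddle point is central.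

How high is the climb? You need the convention: energies are given in electronic energy at ωB97M-V/def2-TZVP//B3LYP-D3(BJ)/def2-SVP in the gas phase, unless something else is named, and a barrier is counted from the complex of the two partners. The calculation finds a barrier in electronic energy above the complex of the two partners at ωB97M-V/def2-TZVP//B3LYP-D3(BJ)/def2-SVP in the gas phase that comes to 43.5 kcal/mol. Regarding that height, the blind forecast of 45.0 kcal/mol for the barrier in electronic energy above the complex of the two partners at ωB97M-V/def2-TZVP//B3LYP-D3(BJ)/def2-SVP in the gas phase came out 1.5 kcal/mol too high, which counts as a hit.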